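The groups at the reacting atoms can be read from the reaction as drawn: `C[C:4](=[CH2:1])[CH-:8][N+:3](c1ccccc1Cl)=[CH2:7]>>C[C:4]1=[CH:8][N:3](c2ccccc2Cl)[CH2:7][CH2:1]1`. As drawn, from left to right, this step is a 1,5-electrocyclisation of a C-vinyl azomethine ylide. The reacting skeleton of the reactant is an open chain of five atoms, running C1, C4, C8, N3, C7. C1 and C7 are its two methylene ends, with C1 doubly bonded to C4 and C7 doubly bonded to N3. C4 bears a methyl group. C8 carries one hydrogen and the formal negative charge, and it stands between C4 and N3. N3 carries the formal positive charge and an ortho-chlorophenyl group, whose chlorine sits on the ring carbon next to the one bonded to N3. The product is a neutral five-membered ring with N3 as its one nitrogen. C7-C1 is the new bond, and it closes this ring. No sigma bond is gone from the drawing. C4-C1 drops to a single bond, and N3-C7 drops to a single bond. C8-C4 rises to a double bond. In the product, N3 has three single bonds, to C7, to C8 and to the chlorophenyl ring, and neither formal charge remains. By reaction energy is meant the difference between the reactant and the product, each at its lowest located minimum; the energies are electronic, in the gas phase; both levels are run on one set of geometries, from B3LYP-D3(BJ)/def2-SVP. For this step the calculation gives a reaction energy of -44.4 kcal/mol at B3LYP-D3(BJ)/def2-SVP and of -40.2 kcal/mol at B3LYP-D3(BJ)/def2-TZVP; that is a shift of +4.2 kcal/mol. Within the class, over 124 counted steps, the same change of level shifts the reaction energy by +2.9 kcal/mol in the median, by +2.3 kcal/mol to +3.9 kcal/mol in eight of ten; this step is among those counted and lies over that span. For a further step of this class, add 2.9 kcal/mol to the value at B3LYP-D3(BJ)/def2-SVP, and the result estimates that step's reaction energy at B3LYP-D3(BJ)/def2-TZVP; 1.0 kcal/mol is the margin (how far that span reaches from its median); what the margin covers is the shift's spread among the counted steps, not the error of either level. On this step: -44.4 kcal/mol plus 2.9 kcal/mol gives -41.5 kcal/mol; the value computed at B3LYP-D3(BJ)/def2-TZVP is -40.2 kcal/mol, 1.3 kcal/mol away, outside the margin.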